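Let us start with what is on the board. In `[CH2:9]=[S+:1][O-:7]` the methylene carbon C9 is joined to S1, and S1 carries O7. In `C/[CH:3]=[CH:8]\c1cccnc1` the double bond runs between C3, which bears the methyl group, and C8, which bears the pyridine ring. We have two different ends on the three-atom unit and two different ends on the double bond, so there are two ways to pair them. If C9 goes to C8 and O7 goes to C3, the methyl-bearing carbon ends up at oxygen: `[CH2:9]=[S+:1][O-:7].C/[CH:3]=[CH:8]\c1cccnc1>>C[C@H:3]1[O:7][S:1][CH2:9][C@H:8]1c1cccnc1`. In the other pairing C9 goes to C3 and O7 goes to C8, and the methyl-bearing carbon ends up at carbon: `[CH2:9]=[S+:1][O-:7].C/[CH:3]=[CH:8]\c1cccnc1>>C[C@H:3]1[CH2:9][S:1][O:7][C@H:8]1c1cccnc1`. Each pairing closes a five-membered ring. Each also goes by two names, endo and exo, with the same bonds forming under both names. That leaves us four paths: endo methyl-bearing carbon at oxygen, exo methyl-bearing carbon at oxygen, exo methyl-bearing carbon at carbon, and endo methyl-bearing carbon at carbon.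

What would one expect from the structures alone? The forecaster reasoned, probably mistakenly, that C9 would be the more nucleophilic end of the unit, a role that in a sulfine normally falls to the oxygen. It expected that the new carbon-carbon bond would run ahead of the new carbon-oxygen bond. It argued that the pyridine ring on C8 would make C3 the electrophilic end of the double bond, and that the ring would take up the positive character developing on C8, though on its own argument that sign is mistaken, since a nucleophile attacking C3 would leave negative character on C8. The forecaster judged that both paths with the methyl-bearing carbon at carbon would lie below both paths with it at oxygen. Within each pairing it reasoned that the endo approach would place the sulfur end over both substituents at once, and that exo would lie below endo.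

A word on conventions: what follows is electronic energy at ωB97M-V/def2-TZVP on geometries from B3LYP-D3(BJ)/def2-SVP in the gas phase wherever nothing else is named, with each barrier counted from the separated molecules. The blind forecast that the barriers would rise in the order the exo methyl-bearing carbon at carbon path, the endo methyl-bearing carbon at carbon path, the exo methyl-bearing carbon at oxygen path and the endo methyl-bearing carbon at oxygen path does not hold: in rising order of the barrier in electronic energy above the separated molecules at ωB97M-V/def2-TZVP//B3LYP-D3(BJ)/def2-SVP in the gas phase: the endo methyl-bearing carbon at oxygen path, 19.9 kcal/mol, and the endo methyl-bearing carbon at carbon path, 20.0 kcal/mol, and the exo methyl-bearing carbon at oxygen path, 20.3 kcal/mol, about the same; the exo methyl-bearing carbon at carbon path, 21.6 kcal/mol.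

Now we set the paths side by side, beginning with the two endo paths: the barrier in electronic energy above the separated molecules at ωB97M-V/def2-TZVP//B3LYP-D3(BJ)/def2-SVP in the gas phase of the endo methyl-bearing carbon at carbon path and that of the endo methyl-bearing carbon at oxygen path lie 0.1 kcal/mol apart, which counts as about the same. The endo methyl-bearing carbon at oxygen path and the endo methyl-bearing carbon at carbon path lie too close to name a winner. The two paths at oxygen come next: the barrier in electronic energy above the separated molecules at ωB97M-V/def2-TZVP//B3LYP-D3(BJ)/def2-SVP in the gas phase of the endo methyl-bearing carbon at oxygen path and that of the exo methyl-bearing carbon at oxygen path lie 0.4 kcal/mol apart, which counts as about the same. We also put the exo path at carbon beside the endo path at oxygen: the barrier in electronic energy above the separated molecules at ωB97M-V/def2-TZVP//B3LYP-D3(BJ)/def2-SVP in the gas phase of the exo methyl-bearing carbon at carbon path lies 1.7 kcal/mol above that of the endo methyl-bearing carbon at oxygen path. Across all four, the calculation finds a range of 1.7 kcal/mol between the lowest and the highest value of the barrier in electronic energy above the separated molecules at ωB97M-V/def2-TZVP//B3LYP-D3(BJ)/def2-SVP in the gas phase in the series.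

What do the saddle points look like? By bond order is meant the Wiberg bond order in the IAO basis, by charge the IAO charge, at B3LYP-D3(BJ)/def2-SVP. The transition state is early in all four paths.

Next we ask how far each new bond has come. We begin with the pairing at oxygen: C9-C8 has made 37% of its change in bond order at the transition state of the endo methyl-bearing carbon at oxygen path, and O7-C3 has made 32% of its change in bond order. Its exo partner has these figures: C9-C8 has made 38% of its change in bond order at the transition state of the exo methyl-bearing carbon at oxygen path, and O7-C3 has made 34% of its change in bond order. At the transition state of the exo methyl-bearing carbon at oxygen path, C9-C8 and O7-C3 are about equally far along. Turning to the pairing at carbon, C9-C3 has made 43% of its change in bond order at the transition state of the exo methyl-bearing carbon at carbon path, and O7-C8 has made 23% of its change in bond order. C9-C3 is further along than O7-C8 at the transition state of the exo methyl-bearing carbon at carbon path. The endo partner there gives its own pair: C9-C3 has made 44% of its change in bond order at the transition state of the endo methyl-bearing carbon at carbon path, and O7-C8 has made 21% of its change in bond order. C9-C3 is further along than O7-C8 at the transition state of the endo methyl-bearing carbon at carbon path.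

Then we look at the two carbons of the old double bond. One endo saddle point has -0.16 e on C8 at the transition state of the endo methyl-bearing carbon at oxygen path and -0.03 e on C3. The other has -0.12 e on C3 at the transition state of the endo methyl-bearing carbon at carbon path and -0.09 e on C8.

And the products? In rising order of the reaction energy in electronic energy between the separate, relaxed molecules of the two sides at ωB97M-V/def2-TZVP//B3LYP-D3(BJ)/def2-SVP in the gas phase: the endo methyl-bearing carbon at oxygen path, -38.6 kcal/mol, and the exo methyl-bearing carbon at oxygen path, -38.6 kcal/mol, about the same; the endo methyl-bearing carbon at carbon path, -36.5 kcal/mol, and the exo methyl-bearing carbon at carbon path, -36.5 kcal/mol, about the same.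

We take one more look at the four barriers, now from the method that built the geometries. We start with a barrier of 8.9 kcal/mol in electronic energy above the separated molecules at B3LYP-D3(BJ)/def2-SVP in the gas phase on the endo methyl-bearing carbon at oxygen path. Next comes a barrier of 9.3 kcal/mol in electronic energy above the separated molecules at B3LYP-D3(BJ)/def2-SVP in the gas phase on the exo methyl-bearing carbon at oxygen path. The third entry on the board is a barrier of 10.0 kcal/mol in electronic energy above the separated molecules at B3LYP-D3(BJ)/def2-SVP in the gas phase on the exo methyl-bearing carbon at carbon path. Beside it we write a barrier of 8.3 kcal/mol in electronic energy above the separated molecules at B3LYP-D3(BJ)/def2-SVP in the gas phase on the endo methyl-bearing carbon at carbon path.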